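At the reactant end of the path, before any bond has started to change, two separate molecules are present, and the step as drawn runs `C/[C:8](CC#N)=[S+:1]\[O-:3].COC(=O)[CH:9]=[CH2:7]>>COC(=O)[C@@H:9]1[O:3][S:1][C@:8](C)(CC#N)[CH2:7]1`. As drawn, from left to right, this step is a 1,3-dipolar cycloaddition of a sulfine (a thiocarbonyl oxide) to an alkene.

What is the molecule on the left? Its sulfur, S1, has two neighbours: C8, joined to it by a double bond, and O3, joined to it by a single bond. S1 carries a formal positive charge and O3 a formal negative charge. The chain of C8, S1 and O3 is the three-atom unit that reacts.

What does C8 carry? Besides S1 it bears a methyl group and a cyanomethyl group, which is a methylene joined to a cyano group. C8 holds no hydrogen.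

What is the other molecule? It is methyl acrylate, and its reacting part is the carbon-carbon double bond between C7 and C9. C7 is a methylene end with two hydrogens. C9 bears one hydrogen and the ester group, a methyl ester whose carbonyl carbon is joined directly to C9.

Which new bonds are needed? Two bonds form. C8-C7 forms between the carbon of the three-atom unit and the methylene end of the alkene. O3-C9 forms between the oxygen of that unit and the alkene carbon that bears the ester group.

What becomes of the bonds already present? C8-S1 drops to a single bond. C7-C9 drops to a single bond. S1-O3 is drawn as a single bond on both sides of the arrow. Nothing between the labelled atoms breaks as drawn, and the formal charges on S1 and O3 are absent from the product.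

What does the product look like? It holds a ring of five atoms, running C9, O3, S1, C8, C7 and back to C9. S1 has O3 and C8 as its two neighbours. C8 bears the methyl group and the cyanomethyl group, and C9 bears the ester group and one hydrogen. Both carbons are drawn with a defined configuration.

What shape does the calculation give the saddle point? There the reacting atoms form a ring of five atoms, and the shape is endo, with the ester carbonyl group s-cis to the reacting C7-C9 double bond.

How far a bond has come means the share that it has made of its change in Wiberg bond order between the path's two ends; energies are electronic, at B3LYP-D3(BJ)/def2-SVP, in the gas phase, counted from the complex of the two partners. The step has a barrier of 18.4 kcal/mol and a reaction energy of -28.9 kcal/mol. At the saddle point C8-C7 measures 2.09 Å (bond order 0.46) and O3-C9 measures 2.34 Å (bond order 0.24).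

There the two forming bonds have come 36% of their way on the mean; in its class, 299 steps computed alike, the median is 37% and eight of ten lie between 33% and 39%: this step lies inside that span. Of these steps the half with a reaction energy of -30.6 kcal/mol or under has its saddle points at a median of 36%, the other half at 38%: in this class the bonds have come less far at the saddle points of the more downhill steps; this step is of the less downhill half. Over 87 classes computed alike the classes' saddle points lie at a median of 27% in the most downhill third of the classes, by their median reaction energies (-107.9 kcal/mol to -31.5 kcal/mol), of 39% in the middle third and of 51% in the third at the uphill end (-9.5 kcal/mol to +39.7 kcal/mol); this step's class, at -30.6 kcal/mol, stands in the middle third; for related steps textbooks know this direction, the more downhill the earlier the saddle point, as the Hammond postulate. A basis as small as def2-SVP describes oxidised sulfur poorly. With the geometries unchanged, a better level, ωB97M-V/def2-TZVP, gives this step a barrier of 25.3 kcal/mol and a reaction energy of -26.0 kcal/mol. At ωB97M-V/def2-TZVP the median reaction energy for this step's class would be about -27 kcal/mol in place of -30.6 kcal/mol.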